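The reaction as drawn, `c1coc([C:9](CCC/[CH:1]=[CH:5]/[CH:2]=[CH2:7])=[CH2:8])n1>>c1coc([C@@:9]23CCC[C@@H:1]2[CH:5]=[CH:2][CH2:7][CH2:8]3)n1`, places an oxazole ring on C9, attached through the ring carbon that lies between its oxygen and nitrogen. The step drawn here, read from left to right, is an intramolecular Diels-Alder reaction. In the reactant `[CH2:7]=[CH:2]/[CH:5]=[CH:1]/CCC[C:9](=[CH2:8])c1ncco1`, C9 carries that ring, a double bond to the methylene end C8, and a chain of three methylene groups running to C1. C1 belongs to the diene unit: C1 and C5 share a trans double bond, C5 is singly bonded to C2, and C2 shares a double bond with the methylene end C7. The two ends of this diene unit join the two carbons of the double bond on the oxazole-bearing carbon. C7-C8 forms, and C1-C9 forms. C2-C5 rises to a double bond; C7-C2 drops to a single bond, C5-C1 drops to a single bond, and C8-C9 drops to a single bond. The product `[CH:2]1=[CH:5][C@H:1]2CCC[C@@:9]2(c2ncco2)[CH2:8][CH2:7]1` holds a new six-membered carbon ring and, through the chain, a new five-membered ring; the two rings share C1 and C9. C9 now bears the oxazole ring and no hydrogen, and C1 bears one hydrogen. Both barriers are electronic energies in the gas phase, counted from the reactant at its lowest located minimum, on geometries from B3LYP-D3(BJ)/def2-SVP. At B3LYP/def2-SVP this step's barrier is 28.3 kcal/mol, at B3LYP-D3(BJ)/def2-SVP 20.5 kcal/mol: a move by -7.8 kcal/mol. The 338 steps of its class computed alike show -7.3 kcal/mol in the median for that change, eight of ten between -9.0 kcal/mol and -4.6 kcal/mol: this step lies inside that span. What carries over to a next step computed alike is the barrier at B3LYP/def2-SVP plus the class's median, with an allowance of 2.7 kcal/mol, as an estimate of the barrier at B3LYP-D3(BJ)/def2-SVP: in the class itself that held for eight of ten or more of the steps. Left as it stands, this step's 28.3 kcal/mol at B3LYP/def2-SVP lies 7.8 kcal/mol from its barrier at B3LYP-D3(BJ)/def2-SVP; adding the median gives 21.0 kcal/mol and leaves 0.5 kcal/mol: within the allowance. This step is one of the 338 steps counted.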